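On the reactant side, `COC[C:1](=[O:6])[CH:5]=[C:4]=[O:9]` carries a methoxymethyl group on the ketone carbon C1, and `FC(F)(F)[CH:8]=[O:7]` carries a trifluoromethyl group and one hydrogen on the aldehyde carbon C8; the product side is `COC[C:1]1=[CH:5][C:4](=[O:9])[O:7][C@H:8](C(F)(F)F)[O:6]1`. As drawn, from left to right, this step is a [4+2] cycloaddition of an alpha-oxoketene with a carbonyl compound to a 1,3-dioxin-4-one. In the ketene, O6, C1, C5 and C4 make a chain of four atoms, with a double bond at each end: O6-C1 and C5-C4. C4 carries a second double bond, to O9. The aldehyde brings two atoms, C8 and O7, joined by a double bond. Two bonds form, and both join the ends of these units: O6-C8 is new between the ketone oxygen and the aldehyde carbon, and C4-O7 is new between the ketene carbon and the aldehyde oxygen. Each of O6-C1, C5-C4 and C8-O7 drops to a single bond, while C1-C5 rises to a double bond. The product holds every atom of both molecules. It is a ring of six atoms. C8, now bound to both O6 and O7, is drawn as a stereocentre of one configuration. O9 stands outside the ring on C4. For both reaction energies the reactant side's energy is taken off the product side's: a difference between the separate, relaxed molecules of the two sides; geometries, harmonic frequencies and energies are all computed at B3LYP-D3(BJ)/def2-SVP in the gas phase; throughout this class two molecules become one. This step's reaction energy: -32.1 kcal/mol in electronic energy, -27.0 kcal/mol with zero-point energy; the correction is +5.1 kcal/mol. Zero-point energy is what vibrations hold even at absolute zero; two molecules end as one, so free motion has turned into further vibrations, and the product side holds more zero-point energy. Over all 22,029 computed steps in which two molecules become one, whatever their class, none larger than 28 non-hydrogen atoms, the correction has a median of +4.5 kcal/mol, and four in five lie between +3.4 kcal/mol and +5.6 kcal/mol; for a step whose class is not counted, that gives: electronic reaction energy plus 4.5 kcal/mol, margin 1.1 kcal/mol. That count is mostly of cycloadditions, though, and a whole class of any kind can lie outside its margin. Among 473 counted steps of this class the median correction is +5.1 kcal/mol; +4.4 kcal/mol to +6.4 kcal/mol holds four in five; this step's own correction lies inside that range. To estimate the reaction energy with zero-point energy of a further step of this class, add 5.1 kcal/mol to its electronic reaction energy and allow 1.3 kcal/mol (how far that range reaches from its median); the two margins come from how far the corrections scatter; the error of the level itself is in neither. Here the rule by the count of molecules yields -27.6 kcal/mol and the calculation -27.0 kcal/mol: a gap of 0.6 kcal/mol, inside that rule's margin of 1.1 kcal/mol. With the class's median, -32.1 kcal/mol plus 5.1 kcal/mol, the estimate for this step, -27.0 kcal/mol, meets the computed value to the tenth; on this step the class's rule is the closer of the two.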